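`CO[C:6](=[O:5])[N-:9][N+:3]#[C:1]c1ccc(C(F)(F)F)cc1>>CO[c:6]1[o:5][c:1](-c2ccc(C(F)(F)F)cc2)[n:3][n:9]1`

`CO[C:6](=[O:5])[N-:9][N+:3]#[C:1]c1ccc(C(C)=O)cc1>>CO[c:6]1[o:5][c:1](-c2ccc(C(C)=O)cc2)[n:3][n:9]1`

The two reactions shown share their class: either one, taken from left to right as drawn, is a ring closure of an N-acyl nitrile imine to a 1,3,4-oxadiazole.

Single change between the two: the aryl group on C1 is 4-(trifluoromethyl)phenyl in the 4-(trifluoromethyl)phenyl member and 4-acetylphenyl in the 4-acetylphenyl member. Left-hand side of each member: an open chain. C1 carries the aryl group and is triple-bonded to N3, N3 is bonded to N9, and N9 is bonded to the carbonyl carbon C6 of the methyl ester group. N3 has a formal plus charge, N9 a formal minus charge, and C6 is double-bonded to O5. Right-hand side of each member: a neutral five-membered ring, the oxadiazole. Its ring runs O5, C1, N3, N9, C6 and back to O5. The new bond is C1-O5, which forms and closes the ring. As drawn, no bond is gone outright. C1-N3 is triple on the left and double on the right. C6-O5 drops to a single bond. N9-C6 rises to a double bond. The formal charges on N3 and N9 are gone. Where the changed group sits: the aryl group stands directly on C1 on both sides, and C1 is an atom whose bonds change. The part that tells the members apart, trifluoromethyl or acetyl, stands on the ring carbon para to C1, further off from the changing bonds, on both sides.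

One definition serves both members: right-hand side less left-hand side, taken between the reactant and the product, each at its lowest located minimum; the level B3LYP-D3(BJ)/def2-SVP and the gas phase are common to the four reaction energies; lower means more negative or less positive, and a lower member is named only where the two differ by more than 1.0 kcal/mol; reactants and products keep the structures optimised at B3LYP-D3(BJ)/def2-SVP, where their harmonic frequencies are computed as well; each free energy is that of ideal gases at 1 atm and 298.15 K.

The reaction energies in electronic energy are -24.8 kcal/mol (the 4-(trifluoromethyl)phenyl member) and -22.3 kcal/mol (the 4-acetylphenyl member), so that the 4-(trifluoromethyl)phenyl member lies 2.5 kcal/mol lower.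

In free energy, -21.0 kcal/mol is computed as the reaction energy of the 4-(trifluoromethyl)phenyl member, -18.8 kcal/mol as that of the 4-acetylphenyl member; the difference comes to 2.2 kcal/mol, and the lower value belongs to the 4-(trifluoromethyl)phenyl member.

Subtracting the 4-(trifluoromethyl)phenyl member's reaction energy from the 4-acetylphenyl member's gives the energy of a formal exchange: the 4-acetylphenyl member's reaction forwards, the 4-(trifluoromethyl)phenyl member's backwards.

From electronic energy to free energy, +3.8 kcal/mol is the shift of the 4-(trifluoromethyl)phenyl member's reaction energy and +3.5 kcal/mol that of the 4-acetylphenyl member's: the difference goes from +2.5 kcal/mol to +2.2 kcal/mol, a change of 0.3 kcal/mol.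

In this class, where 56 pairs of 53 reactions are counted, the median shift of a reaction energy is 3.7 kcal/mol in size, the median change of a difference 0.3 kcal/mol; eight in ten differences change by 0.7 kcal/mol or less; for the 30 pairs that can be ranked in electronic energy, the ranking in free energy is the same in 29, reversed in none and too close to call in 1; this pair was itself counted.

For one more pair from the class, no correction is applied: the difference in electronic energy is taken over in free energy, and eight times out of ten that misses by 0.7 kcal/mol or less; of the 30 ranked pairs the ranking survives in 29; for a single reaction energy the median shift is 3.7 kcal/mol, two times the difference's 0.3 kcal/mol or more; the 0.7 kcal/mol reflects how the differences scatter, not how accurate the harmonic treatment is.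

This pair's own difference changes by 0.3 kcal/mol between the two settings, within the rule's 0.7 kcal/mol; the 4-(trifluoromethyl)phenyl member stays the lower member, in electronic energy and in free energy.

How often such an estimate holds was counted on some computed cases of the class; for further cases it may hold less often.

The electronic reaction energies are better taken from ωB97M-V/def2-TZVP, which on the same geometries gives -34.9 kcal/mol for the 4-(trifluoromethyl)phenyl member and -31.2 kcal/mol for the 4-acetylphenyl member.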